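`C[C@@:3]1(c2ncco2)[CH2:2][C:5](=O)[O:4]1`

A: Start at C3. It carries a methyl group and an oxazole ring, and it is bonded to the methylene carbon C2 and to the oxygen O4. C5 is a carbonyl carbon joined to C2 and O4.

B: So the reactant holds a four-membered ring, closed by an ester link. What has to change on the way to the products?

A: C2-C5 breaks and C3-O4 breaks. C2-C3 rises to a double bond, and O4-C5 rises to a double bond. The methyl group and the oxazole ring stay on C3 in `C=C(C)c1ncco1`, and C5 leaves with both its oxygens as `O=C=O`.

B: That is one molecule falling into two. How high is the saddle point on the way there? And how much does that height depend on where the count begins and on the method behind it?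

A: Start with the convention: what follows is electronic energy at ωB97M-V/def2-TZVP on geometries from B3LYP-D3(BJ)/def2-SVP in the gas phase wherever nothing else is named, with each barrier counted from the reactant at its lowest located minimum. For this fragmentation, the calculation gives a barrier in electronic energy above the reactant at its lowest located minimum at ωB97M-V/def2-TZVP//B3LYP-D3(BJ)/def2-SVP in the gas phase that comes to 37.6 kcal/mol.

B: The reactant is a single molecule, so the count has no complex of two partners to start from. Is the minimum at the reactant end of the path a starting point of its own?

A: Yes. From that end of the path comes a barrier in electronic energy above the minimum at the reactant end of the path at ωB97M-V/def2-TZVP//B3LYP-D3(BJ)/def2-SVP in the gas phase that comes to 37.6 kcal/mol.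

B: Now the method. What do other levels of theory give on the same geometries?

A: The barrier in electronic energy above the reactant at its lowest located minimum in the gas phase, always with the saddle point and the minima on both sides as optimised at B3LYP-D3(BJ)/def2-SVP, comes to 28.9 kcal/mol at B3LYP-D3(BJ)/def2-SVP, 37.4 kcal/mol at M06-2X/6-311+G(d,p), 40.6 kcal/mol at M06-2X/6-31G(d), 35.6 kcal/mol at ωB97X-D/def2-TZVP and 37.6 kcal/mol at ωB97M-V/def2-TZVP.

B: The level that produced the geometries is the reference. What shift does each of the others bring, one at a time?

A: Set against B3LYP-D3(BJ)/def2-SVP, M06-2X/6-311+G(d,p)//B3LYP-D3(BJ)/def2-SVP raises the barrier, counted from the reactant at its lowest located minimum, by 8.5 kcal/mol, both in electronic energy in the gas phase.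

B: And the next?

A: Set against B3LYP-D3(BJ)/def2-SVP, M06-2X/6-31G(d)//B3LYP-D3(BJ)/def2-SVP raises the barrier, counted from the reactant at its lowest located minimum, by 11.7 kcal/mol, both in electronic energy in the gas phase.

B: And the last?

A: Set against B3LYP-D3(BJ)/def2-SVP, ωB97X-D/def2-TZVP//B3LYP-D3(BJ)/def2-SVP raises the barrier, counted from the reactant at its lowest located minimum, by 6.7 kcal/mol, both in electronic energy in the gas phase.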